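`c1ccc(-[c:7]2o[cH:9][cH:4][cH:5]2)cc1.FC(F)[CH:8]=[O:2]`

Look at the drawing before you touch a number. In the ring of the first molecule, C7 carries the phenyl group and sits next to the ring oxygen, while C9, on the other side of that oxygen, carries only a hydrogen. In the second molecule, the aldehyde carbon C8 carries the difluoromethyl group and is double-bonded to O2. Here is the step: `c1ccc(-[c:7]2o[cH:9][cH:4][cH:5]2)cc1.FC(F)[CH:8]=[O:2]>>FC(F)[C@H:8]1[C@@H:9]2O[C@@:7](c3ccccc3)([CH:5]=[CH:4]2)[O:2]1`. The step drawn here, read from left to right, is a hetero-Diels-Alder reaction of a diene with a heterodienophile.

Which bonds change? C9-C8 forms and C7-O2 forms. C4-C5 rises to a double bond. C9-C4 drops to a single bond, C5-C7 drops to a single bond, and C8-O2 drops to a single bond.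

What should you expect from that drawing? The forecaster reasoned that the difluoromethyl group would draw electron density from C8 and make the aldehyde a far better partner. It reasoned that this would bring the barrier within reach. The forecaster argued that the ring would give up its special stabilisation and that the phenyl group would lose conjugation. The forecaster judged the carbonyl double bond to be a costly thing to sacrifice. It expected the two new bonds to pay for this and leave the reaction downhill.

So how high is the climb? Unless the sentence names something else, read every energy as electronic energy at ωB97M-V/def2-TZVP on geometries from B3LYP-D3(BJ)/def2-SVP in the gas phase and every barrier as measured from the separated molecules. The calculation arrives at a barrier of 15.6 kcal/mol at ωB97M-V/def2-TZVP//B3LYP-D3(BJ)/def2-SVP in the gas phase, in electronic energy, above the separated molecules. On the height of that climb, the blind forecast of 22.0 kcal/mol for the barrier in electronic energy above the separated molecules at ωB97M-V/def2-TZVP//B3LYP-D3(BJ)/def2-SVP in the gas phase lies 6.4 kcal/mol over the calculated value.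

But from where do you count? The two partners also form a complex, and that gives you a second zero. From there you have a barrier of 19.9 kcal/mol at ωB97M-V/def2-TZVP//B3LYP-D3(BJ)/def2-SVP in the gas phase, in electronic energy, above the complex of the two partners. How far apart do the two zeros lie at the level of the geometries? Counted from the complex of the two partners the barrier in electronic energy at B3LYP-D3(BJ)/def2-SVP in the gas phase is 6.4 kcal/mol higher than counted from the separated molecules. The depth of the complex is no sharp number here: in a double-zeta basis close partners borrow each other's basis functions, and that lowers both the complex and the transition state by a few kcal/mol against the separated molecules.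

Now keep the structures and change the method. What does each level give? One set of structures, the saddle point and the minima on both sides as optimised at B3LYP-D3(BJ)/def2-SVP, gives a barrier in electronic energy above the separated molecules in the gas phase of 14.7 kcal/mol at B3LYP-D3(BJ)/def2-SVP, 20.1 kcal/mol at B3LYP/6-31G(d), 13.4 kcal/mol at PBE0-D3(BJ)/def2-TZVP, 16.7 kcal/mol at ωB97X-D/6-311+G(d,p) and 15.6 kcal/mol at ωB97M-V/def2-TZVP. How far does each one move from the geometry's own level? With B3LYP-D3(BJ)/def2-SVP as the reference, B3LYP/6-31G(d)//B3LYP-D3(BJ)/def2-SVP gives a barrier, counted from the separated molecules, that is 5.4 kcal/mol higher, in electronic energy in the gas phase. Next, with B3LYP-D3(BJ)/def2-SVP as the reference, PBE0-D3(BJ)/def2-TZVP//B3LYP-D3(BJ)/def2-SVP gives a barrier, counted from the separated molecules, that is 1.3 kcal/mol lower, in electronic energy in the gas phase. Finally, with B3LYP-D3(BJ)/def2-SVP as the reference, ωB97X-D/6-311+G(d,p)//B3LYP-D3(BJ)/def2-SVP gives a barrier, counted from the separated molecules, that is 2.0 kcal/mol higher, in electronic energy in the gas phase.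

What happens when you wrap the molecules in a continuum? Going from the gas phase to a conductor-like polarizable continuum model of acetonitrile at B3LYP-D3(BJ)/def2-SVP, in electronic energy, lowers the barrier, counted from the separated molecules, by 1.6 kcal/mol, and going from the gas phase to the SMD (solvation model based on density) continuum model of acetonitrile at B3LYP-D3(BJ)/def2-SVP, in electronic energy, lowers the barrier, counted from the separated molecules, by 1.6 kcal/mol. Now for the second medium: going from the gas phase to a conductor-like polarizable continuum model of toluene at B3LYP-D3(BJ)/def2-SVP, in electronic energy, moves the barrier, counted from the separated molecules, by 0.8 kcal/mol: the two values count as about the same, and going from the gas phase to the SMD (solvation model based on density) continuum model of toluene at B3LYP-D3(BJ)/def2-SVP, in electronic energy, moves the barrier, counted from the separated molecules, by 0.5 kcal/mol: the two values count as about the same.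

Where does the step lead? The step comes with a reaction energy of -3.1 kcal/mol at ωB97M-V/def2-TZVP//B3LYP-D3(BJ)/def2-SVP in the gas phase, in electronic energy, between the separate, relaxed molecules of the two sides. It also carries a reaction energy of 1.2 kcal/mol at ωB97M-V/def2-TZVP//B3LYP-D3(BJ)/def2-SVP in the gas phase, in electronic energy, between the minima at the two ends of the path. Beside these you have a reaction energy of 8.9 kcal/mol at B3LYP-D3(BJ)/def2-SVP in the gas phase, in electronic energy, between the minima at the two ends of the path. The blind forecast of -6.0 kcal/mol for the reaction energy in electronic energy between the separate, relaxed molecules of the two sides at ωB97M-V/def2-TZVP//B3LYP-D3(BJ)/def2-SVP in the gas phase lies 2.9 kcal/mol under the calculated value.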